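Student: Given `c1nc(C(=O)N[C@H]2CC[C@@H](CC2)OC)[c:2](c2cccc(-c3ccccc3OC)c12)[O-:5].[CH3:7][Cl:8]>>N(C(c1[c:2](c2cccc(-c3c(cccc3)OC)c2cn1)[O:5][CH3:7])=O)[C@H]1CC[C@@H](CC1)OC.[Cl-:8]`, what has to happen between the substrate and the chloromethane, and how high is the barrier?

Tutor: Let us begin with the drawn bonds: O5-C7 forms, and C7-Cl8 breaks. The drawing shows an SN2 attack on an alkyl halide by an aryloxide. Now look at what surrounds the reacting atoms. In the substrate, O5 carries the formal negative charge and is bonded to the ring carbon C2. One neighbour of C2 is the ring carbon bearing the amide group, and the other is a ring-fusion carbon. The methoxyphenyl group stands on the other ring of the bicycle. In the chloromethane, C7 carries three hydrogens and Cl8. In the product, O5 is neutral and bonded to both C2 and C7, and Cl8 stands alone as the chloride anion.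

That drawing leaves several questions open. How do O5, C7 and Cl8 stand to one another at the saddle point? How long are the two bonds there? Which partner gives electrons? And what does all this cost?

Take the geometry at C7 to begin with. The optimised structure shows an angle O5-C7-Cl8 of 176° in the transition structure. Its two reacting contacts show lengths of 1.88 Å for O5-C7 and 2.38 Å for C7-Cl8 in the transition state. For comparison, the two drawn bonds appear with C7-Cl8 at 1.81 Å in the path's first minimum and an O5-C7 distance of 1.43 Å at the end of the path.

Distances are one description, and the bonding itself is another. Here, GFN2-xTB yielded charges and Wiberg bond orders. The transition state has a bond order of 0.48 for O5-C7 at the saddle and a bond order of 0.37 for C7-Cl8. What about the link between the ring and the reacting oxygen? There the calculation gives a bond order of 1.33 for C2-O5.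

Now, which partner gives electrons? In the calculation, the substrate has given up charge at the transition state, and the chloromethane has taken up charge at the transition state.

That leaves the question of height. A neural network potential named OrbMol v2 gave both energies and geometries. Throughout, energies are gas-phase electronic energy, measured from the complex of the two partners, unless noted. For this step, the computation returns a barrier of 19.9 kcal/mol. The path was followed from one initial conformer. The potential approximates ωB97M-V/def2-TZVPD.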